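`CCCc1ccc(-[c:9]2[n:4][s:5][c:7](=O)[o:2]2)o1`

The bonds C9-O2 and S5-C7 are the ones at issue in the reaction `CCCc1ccc(-[c:9]2[n:4][s:5][c:7](=O)[o:2]2)o1>>CCCc1ccc([C:9]#[N+:4][S-:5])o1.O=[C:7]=[O:2]`. The step drawn here, read from left to right, is a loss of carbon dioxide from a 1,3,4-oxathiazol-2-one to a nitrile sulfide. The reactant is a five-membered heterocycle linked by a single bond to a furan ring, and the furan carries a propyl chain on its other carbon next to the furan oxygen. The heterocycle runs C9, N4, S5, C7, O2 and back to C9. C9 bears the furan, N4 and S5 bear no substituent, and C7 bears an exocyclic carbonyl oxygen beside its ring bonds to S5 and O2. The product side holds two molecules. One is an open chain in which C9 bears the furan and is triply bonded to N4, and N4 is bonded to S5, with a formal positive charge on N4 and a formal negative charge on S5. The other is carbon dioxide, made up of C7, O2 and the carbonyl oxygen. C9-O2 breaks and S5-C7 breaks, and the product side holds no bond between atoms that were unbonded in the reactant. C9-N4, drawn double in the ring, is drawn triple in the open chain, and C7-O2, drawn single in the ring, rises to a double bond. The comparison is of electronic energies in the gas phase; both levels are run on one set of geometries, from B3LYP-D3(BJ)/def2-SVP; by reaction energy is meant the difference between the separate, relaxed molecules of the two sides. From B3LYP/def2-SVP to B3LYP-D3(BJ)/def2-SVP this step's reaction energy goes from 8.8 kcal/mol to 13.3 kcal/mol; that is a shift of +4.5 kcal/mol. In this class, with 261 steps counted, the same change of level shifts the reaction energy by +4.8 kcal/mol in the median, by +4.5 kcal/mol to +5.3 kcal/mol in eight of ten; this step is among those counted and lies at the lower end of that span. For a further step of this class, the reaction energy at B3LYP-D3(BJ)/def2-SVP is estimated as the one at B3LYP/def2-SVP plus 4.8 kcal/mol, usually to within 0.5 kcal/mol (how far the span above reaches from its median); the margin is on the shift between the two levels alone, not on how accurate either level is. On this step: 8.8 kcal/mol plus 4.8 kcal/mol gives 13.6 kcal/mol, where B3LYP-D3(BJ)/def2-SVP gives 13.3 kcal/mol, a gap of 0.3 kcal/mol, inside the margin.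

How often such an estimate holds was counted on some computed cases of the class; for further cases it may hold less often.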